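Note to self, one saddle point and the numbers that get called its barrier. As drawn: `C(c1cccc2c1nccc2)[N:4](Cc1[nH]c2c(n1)cc(Cl)cc2)C.[Br:1][CH2:3]C=C>>C=C[CH2:3][N@+:4](C)(Cc1nc2cc(Cl)ccc2[nH]1)Cc1cccc2cccnc12.[Br-:1]`. N4 carries a methyl group and two methylene arms, one ending in a chlorobenzimidazole and one in a quinoline. C3 is a methylene bonded to Br1 and to a vinyl group. Reading left to right, N4-C3 forms and C3-Br1 breaks. In the product N4 bears four carbon groups and a formal positive charge, and bromide stands apart as the anion. The ring nitrogens gain no new bond in the drawing. The change drawn is a halide displacement at carbon by a tertiary amine.

Open questions: how high is the barrier of this step? Which kind of energy is being quoted? From where is the count made?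

For everything below, gas-phase electronic energy is meant, measured from the separated molecules, unless said otherwise. The origin of both energies and geometries is a neural network potential, OrbMol v2. In those terms this step has a barrier of 17.9 kcal/mol in electronic energy above the separate molecules. The path was traced from one starting conformer.

Now the kind of energy. A reminder on low modes after Grimme: each vibration's entropy is placed between that of a harmonic oscillator and that of a free rotor, the softer vibrations closer to the rotor, while zero-point energy and enthalpy stay harmonic. With that treatment the calculation puts the step at a barrier of 33.1 kcal/mol in free energy (low modes after Grimme, 1 atm and 298 K) above the separate molecules. The barrier from the isolated molecules grows by 15.2 kcal/mol when free energy is used instead of electronic energy.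

Next question: where does the zero lie? The two partners can stand apart, or they can sit together as one species on the reactant side. The second choice comes out as a barrier of 25.4 kcal/mol in electronic energy above the complex of both partners. Counting from the complex of both partners instead of the separated molecules adds 7.5 kcal/mol to the electronic barrier. Its free-energy counterpart is a barrier of 28.0 kcal/mol in free energy above the complex of both partners. The potential imitates ωB97M-V with def2-TZVPD.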